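In the reactant of `C[Se@@:8](=[O:4])[C@:3](C)(CCc1ccco1)[CH3:9]>>C[Se:8][OH:4].C[C:3](CCc1ccco1)=[CH2:9]`, Se8 carries a methyl group and the doubly bonded oxygen O4, and its third neighbour is C3. This carbon bears the methyl carbon C9, a second methyl group and a two-carbon chain that ends in a furan ring. The drawing fixes what must change: O4 takes H9 from C9, so H9-O4 forms, H9-C9 breaks, C3-Se8 breaks, Se8-O4 drops to a single bond and C9-C3 rises to a double bond. The methyl group on Se8 stays on selenium, and the chain with its furan ring stays on C3. The two sides of the arrow therefore differ in one fragment leaving as `C[Se]O` and the other part remaining as `C=C(C)CCc1ccco1`. The step drawn here, read from left to right, is a selenoxide syn elimination.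

From these structures one would expect a single cyclic, concerted event. The forecaster reasoned that the fully substituted carbon would weaken the carbon-selenium bond and destabilise the reactant. The forecaster expected a low intrinsic barrier from this arrangement. The balance of bonds should favour the products: a weak carbon-selenium bond and a carbon-hydrogen bond would give way to a strong oxygen-hydrogen bond and a carbon-carbon pi bond. The step should come out downhill in electronic energy, with a low barrier.

To put numbers on this climb, here the level is ωB97M-V/def2-TZVP//B3LYP-D3(BJ)/def2-SVP in the gas phase, energies are told in electronic energy and a barrier is measured from the reactant at its lowest located minimum, save where something else is named. The calculation places the saddle point at a barrier of 25.9 kcal/mol at ωB97M-V/def2-TZVP//B3LYP-D3(BJ)/def2-SVP in the gas phase, in electronic energy, above the reactant at its lowest located minimum. On the height of the climb, the blind forecast of 18.0 kcal/mol for the barrier in electronic energy above the reactant at its lowest located minimum at ωB97M-V/def2-TZVP//B3LYP-D3(BJ)/def2-SVP in the gas phase came out 7.9 kcal/mol too low.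

The same saddle point carries other numbers in other kinds of energy. Zero-point energy is the first correction, and with it comes a barrier of 22.5 kcal/mol at ωB97M-V/def2-TZVP//B3LYP-D3(BJ)/def2-SVP in the gas phase, in electronic energy with zero-point energy, above the reactant at its lowest located minimum. Enthalpy is next, with a barrier of 22.3 kcal/mol at ωB97M-V/def2-TZVP//B3LYP-D3(BJ)/def2-SVP in the gas phase, in enthalpy, above the reactant at its lowest located minimum. Free energy then brings a barrier of 22.4 kcal/mol at ωB97M-V/def2-TZVP//B3LYP-D3(BJ)/def2-SVP in the gas phase, in free energy (harmonic, 1 atm), above the reactant at its lowest located minimum.

The treatment of low modes after Grimme places the entropy of each vibration between that of a harmonic oscillator and that of a free rotor, the softer the vibration, the closer to the rotor, while zero-point energy and enthalpy stay harmonic. This treatment gives a barrier of 22.5 kcal/mol at ωB97M-V/def2-TZVP//B3LYP-D3(BJ)/def2-SVP in the gas phase, in free energy (low modes after Grimme, 1 atm), above the reactant at its lowest located minimum. For the other standard state the calculation holds a barrier of 22.4 kcal/mol at ωB97M-V/def2-TZVP//B3LYP-D3(BJ)/def2-SVP in the gas phase, in free energy (harmonic, 1 M), above the reactant at its lowest located minimum and a barrier of 22.5 kcal/mol at ωB97M-V/def2-TZVP//B3LYP-D3(BJ)/def2-SVP in the gas phase, in free energy (low modes after Grimme, 1 M), above the reactant at its lowest located minimum.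

The count also depends on where it begins. A second starting point gives a barrier of 25.9 kcal/mol at ωB97M-V/def2-TZVP//B3LYP-D3(BJ)/def2-SVP in the gas phase, in electronic energy, above the minimum at the reactant end of the path.

Where the step leads is the remaining question. The path closes with a -4.4 kcal/mol reaction energy at B3LYP-D3(BJ)/def2-SVP in the gas phase, in electronic energy, between the minima at the two ends of the path. The step has a -2.0 kcal/mol reaction energy at ωB97M-V/def2-TZVP//B3LYP-D3(BJ)/def2-SVP in the gas phase, in electronic energy, between the minima at the two ends of the path. The products stand at a 2.5 kcal/mol reaction energy at ωB97M-V/def2-TZVP//B3LYP-D3(BJ)/def2-SVP in the gas phase, in electronic energy, between the separate, relaxed molecules of the two sides. The blind forecast of -8.0 kcal/mol for the reaction energy in electronic energy between the separate, relaxed molecules of the two sides at ωB97M-V/def2-TZVP//B3LYP-D3(BJ)/def2-SVP in the gas phase came out 10.5 kcal/mol too low.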